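A: In `c1cncc(-c2ccc[n:4][c:3]2[N:6]=[N+:7]=[N-:2])c1>>c1cncc(-c2ccc[n:4]3[n:2][n:7][n:6][c:3]23)c1`, N4-N2 is the new bond, and nothing breaks as drawn. The ring nitrogen N4 closes onto N2, the far end of the azide chain.

B: What is attached to what before that happens?

A: The chain runs N6, N7, N2 and hangs on C3, and C3 is the direct neighbour of N4 in the pyridine ring. N7 carries the formal plus charge and N2 the formal minus charge. The second pyridine ring sits on the neighbouring carbon on the other side of C3, and none of its bonds are on the list of changes.

B: And the product?

A: C3-N6 gains double-bond character. The drawn product has a new five-membered ring of four nitrogens and one carbon, and it carries no formal charges.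

A: As drawn, from left to right, this step is an azide-tetrazole ring closure.

B: How high is the barrier, then, and from which point is it counted? How much does the number move when the level changes?

A: Take the convention to begin with: energies are given in electronic energy at ωB97M-V/def2-TZVP//B3LYP-D3(BJ)/def2-SVP in the gas phase, unless something else is named, and a barrier is counted from the reactant at its lowest located minimum. On that count the step has a 19.5 kcal/mol barrier in electronic energy above the reactant at its lowest located minimum at ωB97M-V/def2-TZVP//B3LYP-D3(BJ)/def2-SVP in the gas phase.

B: A single molecule reacts here, and the path has a minimum at its reactant end. What does that starting point give?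

A: That zero gives a 19.5 kcal/mol barrier in electronic energy above the minimum at the reactant end of the path at ωB97M-V/def2-TZVP//B3LYP-D3(BJ)/def2-SVP in the gas phase.

B: Now keep the geometries and change the level. What comes out?

A: The barrier in electronic energy above the reactant at its lowest located minimum in the gas phase, always with the saddle point and the minima on both sides as optimised at B3LYP-D3(BJ)/def2-SVP, comes to 19.3 kcal/mol at B3LYP-D3(BJ)/def2-SVP, 17.4 kcal/mol at B3LYP/6-31G(d), 16.9 kcal/mol at B3LYP-D3(BJ)/6-31G(d) and 19.5 kcal/mol at ωB97M-V/def2-TZVP.

B: And set against the level that produced the geometries?

A: Going from B3LYP-D3(BJ)/def2-SVP to B3LYP/6-31G(d)//B3LYP-D3(BJ)/def2-SVP, in electronic energy in the gas phase, lowers the barrier, counted from the reactant at its lowest located minimum, by 1.9 kcal/mol.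

B: And the variant with the same basis set?

A: Going from B3LYP-D3(BJ)/def2-SVP to B3LYP-D3(BJ)/6-31G(d)//B3LYP-D3(BJ)/def2-SVP, in electronic energy in the gas phase, lowers the barrier, counted from the reactant at its lowest located minimum, by 2.5 kcal/mol.

B: Where does the step lead?

A: The step has a -1.3 kcal/mol reaction energy in electronic energy between the minima at the two ends of the path at B3LYP-D3(BJ)/def2-SVP in the gas phase. It also has a -6.0 kcal/mol reaction energy in electronic energy between the minima at the two ends of the path at ωB97M-V/def2-TZVP//B3LYP-D3(BJ)/def2-SVP in the gas phase.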